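A trifluoromethyl group on one molecule, an ethyl group and an ester group on the other: these are the groups that sit on the reacting atoms in `FC(F)(F)[C:2]#[N+:1][O-:5].CC[C:9]#[C:4]C(=O)OC>>CC[c:9]1[o:5][n:1][c:2](C(F)(F)F)[c:4]1C(=O)OC`. The step drawn here, read from left to right, is a 1,3-dipolar cycloaddition of a nitrile oxide to an alkyne. The nitrile oxide `[O-:5][N+:1]#[C:2]C(F)(F)F` offers three reacting atoms in a row: C2, N1 and O5. C2 carries the trifluoromethyl group and is joined to N1 by a triple bond. N1 bears a formal positive charge, and O5, joined to N1 by a single bond, bears a formal negative charge. Nothing else is attached at N1 or O5, and the molecule is neutral overall. The alkyne `CC[C:9]#[C:4]C(=O)OC` has its triple bond between C4 and C9. C9 carries an ethyl group, attached through its methylene carbon. C4 carries a methyl ester group, attached through the carbonyl carbon. Neither alkyne carbon bears a hydrogen, and the two ends differ, so the labels matter in reading the step. Two bonds form. C2-C4 is a new bond, and it joins the carbon with the trifluoromethyl group to the carbon with the ester group. O5-C9 is a new bond, and it joins the oxygen to the carbon with the ethyl group. C2-N1 drops from a triple to a double bond as drawn, and C4-C9 does the same. N1 and O5 remain neighbours. The product `CC[c:9]1[o:5][n:1][c:2](C(F)(F)F)[c:4]1C(=O)OC` is a new ring of five atoms, drawn with no formal charges, and its ring carbons C2, C4 and C9 bear the trifluoromethyl, ester and ethyl groups. Barriers from the separated molecules, in electronic energy, in the gas phase, on geometries optimised at B3LYP-D3(BJ)/def2-SVP. The barrier of this step: 6.3 kcal/mol at B3LYP-D3(BJ)/def2-SVP; 10.2 kcal/mol at B3LYP-D3(BJ)/def2-TZVP; the move, +3.9 kcal/mol. Among the 107 steps of its class computed alike the median move is +2.8 kcal/mol; between +2.2 kcal/mol and +3.7 kcal/mol lie eight of ten: this step lies over the upper end of that span. Add the class's median to a barrier at B3LYP-D3(BJ)/def2-SVP: in eight of ten or more of these steps the sum lay within 0.9 kcal/mol of the barrier at B3LYP-D3(BJ)/def2-TZVP; on a next step of the class allow for as much. Tried on this step: 9.1 kcal/mol expected, 10.2 kcal/mol found at B3LYP-D3(BJ)/def2-TZVP: off by 1.1 kcal/mol, outside the allowance.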